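The forecaster in this case could see the drawn structures, the list of bonds that change, the level of theory and the medium; it could see no number of the calculation, neither an energy nor a distance. The step as drawn is `CC(C)C[C:4]1=[C:8](Cl)[C:3](=[O:7])[C:5](=[O:9])[O:2]1>>CC(C)C[C:4]([C:8](Cl)=[C:3]=[O:7])=[O:2].[C-:5]#[O+:9]`. The step drawn here, read from left to right, is a loss of carbon monoxide from a furan-2,3-dione to an alpha-oxoketene.

The reactant `CC(C)C[C:4]1=[C:8](Cl)[C:3](=[O:7])[C:5](=[O:9])[O:2]1` is a five-membered ring. Its ring path runs from O2 through C4, C8, C3 and C5 back to O2. C4 bears the branched alkyl chain and C8 the chlorine, while C3 and C5 each carry an oxygen outside the ring, O7 and O9 respectively. O2-C5 and C5-C3 break, and C5 leaves with O9 as `[C-]#[O+]`. The remaining atoms make up `CC(C)C[C:4](=[O:2])[C:8](Cl)=[C:3]=[O:7]`, in which O2-C4 rises to a double bond, C3-C8 rises to a double bond and C8-C4 drops to a single bond.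

The forecaster judged the bond between the two carbonyl carbons to be long and weak. It reasoned that cleaving this bond would directly generate the ketene at C3. The ester-type bond O2-C5 should be shortened and stiffened by lone-pair donation from O2 into the C5 carbonyl. The forecaster expected C5-C3 to be well stretched at the transition state and O2-C5 to be much shorter there. The forecaster pictured a central transition state because the carbon-carbon bond would already be well along and the energy of the forming carbon monoxide would come back late. On the energy, the forecaster reasoned that a very stable diatomic product would assist the step, but that two bonds would still have to break in the same event. It expected an electron-poor five-membered ring with two carbonyl groups to give up this fragment on mild heating.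

The computed geometry comes next, and C5-C3 is the place to begin. This bond starts at a C5-C3 distance of 1.56 Å at the reactant end of the path and reaches a C5-C3 distance of 2.17 Å at the transition state. The forecast of 2.05 Å for C5-C3 was 0.12 Å too short, which counts as a hit.

The ring oxygen's bond to the same carbon is the other one to examine. This bond goes from an O2-C5 distance of 1.39 Å at the reactant end of the path to an O2-C5 distance of 2.16 Å at the transition state. The forecast of 1.72 Å for O2-C5 was 0.44 Å too short.

Distances alone leave open how far the electronic change has gone at the saddle region. By bond order is meant the Wiberg bond order in the IAO basis, by charge the IAO charge, at B3LYP-D3(BJ)/def2-SVP. The two breaking bonds stand at a bond order of 0.19 for O2-C5 at the transition state and a bond order of 0.28 for C5-C3. Among the bonds of the remaining skeleton, the calculation has a bond order of 1.65 for O2-C4, a bond order of 1.45 for C3-C8 and a bond order of 1.14 for C8-C4. The two bonds to the carbonyl oxygens complete the set, with a bond order of 2.43 for C5-O9 and a bond order of 1.99 for C3-O7. O2-C5 stands at 81% of its change in bond order, and C5-C3 stands at 68% of its change in bond order. The two breaking bonds have made 74% of their change in bond order on average, with a synchronicity of 0.91 at the transition state. Along the path C5-C3 lags behind O2-C5. The path has a single stage. As for the position of the transition state on the path, the blind forecast that the transition state would be central does not hold: this is a late transition state.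

The charges can be read atom by atom. O2 goes from a charge of -0.31 e on O2 at the reactant end of the path to a charge of -0.41 e on O2 at the transition state. The departing carbon C5 has a charge of 0.47 e on C5 at the reactant end of the path and then a charge of 0.25 e on C5 at the transition state. Its former neighbour C3 has a charge of 0.29 e on C3 at the reactant end of the path and then a charge of 0.43 e on C3 at the transition state.

The energies remain, and their terms need stating. The level is ωB97M-V/def2-TZVP//B3LYP-D3(BJ)/def2-SVP in the gas phase and the energies are given in electronic energy, unless something else is named; a barrier is counted from the reactant at its lowest located minimum. For the overall change the calculation gives a reaction energy of 19.3 kcal/mol in electronic energy between the separate, relaxed molecules of the two sides at ωB97M-V/def2-TZVP//B3LYP-D3(BJ)/def2-SVP in the gas phase. The path to the products passes over a 31.4 kcal/mol barrier in electronic energy above the reactant at its lowest located minimum at ωB97M-V/def2-TZVP//B3LYP-D3(BJ)/def2-SVP in the gas phase. The blind forecast of 28.0 kcal/mol for the barrier in electronic energy above the reactant at its lowest located minimum at ωB97M-V/def2-TZVP//B3LYP-D3(BJ)/def2-SVP in the gas phase was 3.4 kcal/mol too low.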